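Start with the drawings, as you would before setting up either flask. Both members begin with the nitrile oxide `[CH:2]#[N+:5][O-:1]`, and its partner is a six-membered ring ketone, `COC(=O)[C:9]1=[CH:7]CCCC1=O` in one member and `O=C1CCC[CH:7]=[C:9]1Cl` in the other. The ring double bond runs between C7 and C9, and C9 stands next to the ketone carbon. The one change is the group on C9: methoxycarbonyl in one member, chloro in the other. In the reaction C2 bonds to C7 and O1 bonds to C9, so two new bonds form and a ring of five atoms closes. C7-C9 drops to a single bond, and the C2-N5 triple bond drops to a double bond. The group in question therefore sits right on an atom that gains a bond.

The forecaster reasoned that the filled orbital of the nitrile oxide would meet the empty orbital of the double bond. The ester group should pull that empty orbital down as a second acceptor. Chlorine should activate the double bond much less, since its lone pairs would push back into it. The forecaster reasoned that the ester would also cost something for its size near the forming bond to oxygen and for the conjugation given up in the product. The forecaster judged that the electronic effect would outweigh those penalties. It expected the methoxycarbonyl member to have the lower barrier and guessed a definite gap.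

Barriers are counted from the separated molecules; unless something else is named they are given in electronic energy, in the gas phase, at ωB97M-V/def2-TZVP//B3LYP-D3(BJ)/def2-SVP. On the order of the two members, the blind forecast that the methoxycarbonyl member would have the lower barrier holds: the barrier in electronic energy above the separated molecules at ωB97M-V/def2-TZVP//B3LYP-D3(BJ)/def2-SVP in the gas phase for the methoxycarbonyl member, 13.4 kcal/mol, is lower than that for the chloro member, 14.7 kcal/mol. As for the size of the difference, the blind forecast of 2.0 kcal/mol for the gap by which the methoxycarbonyl member would lie below the other, both barriers taken in electronic energy above the separated molecules at ωB97M-V/def2-TZVP//B3LYP-D3(BJ)/def2-SVP in the gas phase, came out 0.7 kcal/mol too large, which counts as a hit. Swapping chloro for methoxycarbonyl on C9, the barrier in electronic energy above the separated molecules at ωB97M-V/def2-TZVP//B3LYP-D3(BJ)/def2-SVP in the gas phase of the methoxycarbonyl member lies 1.3 kcal/mol below that of the chloro member.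

Now the transition states, where the charges are IAO charges and the bond orders are of Wiberg's kind, in the IAO basis, at B3LYP-D3(BJ)/def2-SVP. The group stands on C9. The bond to ask about next is O1-C9, and here O1-C9 at the transition state of the methoxycarbonyl member, 2.47 Å, is shorter than that bond at the transition state of the chloro member, 2.53 Å. At the other end of the nitrile oxide, C2-C7 at the transition state of the chloro member, 2.09 Å, and that bond at the transition state of the methoxycarbonyl member, 2.07 Å, are about the same. Within each member, at the transition state of the methoxycarbonyl member, O1-C9 is less advanced than C2-C7, and at the transition state of the chloro member, O1-C9 is less advanced than C2-C7. On the position along the path, the transition state is early in both members.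

The two carbons of the old double bond come next. At the carbon that meets C2, the charge on C7 at the transition state of the methoxycarbonyl member, -0.09 e, is more positive than that at the transition state of the chloro member, -0.13 e. At the carbon that carries the group, the charge on C9 at the transition state of the methoxycarbonyl member, -0.10 e, is more negative than that at the transition state of the chloro member, -0.05 e.

Turning to the products, `COC(=O)[C@]12ON=C[C@H]1CCCC2=O` and `O=C1CCC[C@@H]2C=NO[C@]12Cl`, the reaction energy in electronic energy between the separate, relaxed molecules of the two sides at ωB97M-V/def2-TZVP//B3LYP-D3(BJ)/def2-SVP in the gas phase for the chloro member, -45.0 kcal/mol, and that for the methoxycarbonyl member, -44.0 kcal/mol, are about the same. For comparison, the barrier in electronic energy above the separated molecules at B3LYP-D3(BJ)/def2-SVP in the gas phase for the chloro member, 9.1 kcal/mol, is higher than that for the methoxycarbonyl member, 7.7 kcal/mol.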